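The question is which bonds change in `CC(C)O[C:7]1=[C:1](C(F)(F)F)[N:4](C)[C:9](=[O:6])[C:8]1=O>>CC(C)O[C:7](/[C:1](C(F)(F)F)=[N:4]/C)=[C:8]=O.[C-:9]#[O+:6]`, and what barrier this step has.

The step drawn here, read from left to right, is a loss of carbon monoxide from a pyrrole-2,3-dione to an imidoylketene.

Two bonds have to break, N4-C9 and C9-C8, and no bond between atoms formerly apart has to be made; four other bonds change their order. The reactant is a five-membered ring of C7, C1, N4, C9 and C8, with a double bond between C7 and C1 and no hydrogen on any ring atom. C7 bears an isopropoxy group through its oxygen, C1 a trifluoromethyl group and N4 a methyl group. C8 and C9 are neighbouring carbonyl carbons: C8 holds a ketone oxygen that carries no label, and C9, bonded to O6 and N4, is the carbonyl carbon of a cyclic amide.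

Both bonds that break end at C9, so C9 and O6 depart as one unit and the ring opens. That unit is carbon monoxide, `[C-:9]#[O+:6]`, in which C9-O6 rises to a triple bond; as drawn, C9 carries the formal negative charge and O6 the formal positive charge. The isopropoxy, trifluoromethyl and methyl groups stay on the atoms that bear them in the reactant.

The other product, `C/[N:4]=[C:1](/[C:7](=[C:8]=O)OC(C)C)C(F)(F)F`, is an open chain. N4-C1 rises to a double bond, and N4 now bears only its methyl group and C1. C7-C1 drops to a single bond, and C1 bears N4, C7 and the trifluoromethyl group. C8-C7 rises to a double bond: C8, with its oxygen, is now a ketene carbon bearing two double bonds, and C7 bears the isopropoxy group, C1 and C8.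

In this class one molecule passes through the saddle point; level, geometries and harmonic frequencies: B3LYP-D3(BJ)/def2-SVP; an ideal gas, 298.15 K, 1 atm; barriers count from the reactant at its lowest located minimum. The Gibbs free energy of activation is the electronic barrier plus the changes in zero-point energy and thermal enthalpy, plus the entropy term, which is minus the temperature times the change in entropy. In electronic energy 52.8 kcal/mol, in free energy 48.4 kcal/mol: this reaction's correction comes to -4.4 kcal/mol. One molecule keeps its translation and nearly all its rotation: the entropy term alone comes to -1.5 kcal/mol. 176 reactions counted for the class: a median correction of -4.8 kcal/mol, four in five between -5.5 kcal/mol and -4.2 kcal/mol; here it lies inside that range. What to try on a further reaction of the class: take off 4.8 kcal/mol, allow a margin of 0.7 kcal/mol; at least four cases in five stayed inside that. 52.8 kcal/mol less 4.8 kcal/mol leaves 48.0 kcal/mol; computed: 48.4 kcal/mol; the gap, 0.4 kcal/mol, lies inside the margin.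

How often such an estimate holds was counted on some computed cases of the class; for further cases it may hold less often.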